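I start with what is drawn. One reactant is `C=C[C:2]#[N+:4][O-:7]`. C2 carries a vinyl group on one side and is triply bonded to N4 on the other. N4 has a formal positive charge, and O7, at the end of the chain, has a formal negative one. The other reactant is `O=C1C=C(Cl)C(=O)[CH:9]=[CH:6]1`, a six-membered ring with two carbonyl groups and two ring double bonds. One of these double bonds bears chlorine. The other is C9-C6, and both of its carbons carry only hydrogen. C9 sits next to the carbonyl carbon that has the chlorinated carbon as its other neighbour. C6 sits next to the other carbonyl carbon.

Now the product, `C=C[C:2]1=[N:4][O:7][C@H:6]2C(=O)C=C(Cl)C(=O)[C@@H:9]12`. C2-C9 forms. O7-C6 forms. So a new five-membered ring is fused onto the six-membered one, made of C2, N4, O7, C6 and C9. C2-N4 drops to a double bond, and C9-C6 drops to a single bond. The vinyl group, the chlorinated double bond and both carbonyl groups are drawn unchanged.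

I write down my questions. Does the path have a stop on the way, or does it go through? Where on it does the transition state lie? How high is the barrier? How long are the two new bonds at the top, and how long at the product end?

Conventions come next. For what follows, the bond orders are of Wiberg's kind, in the IAO basis. Also, energies are given in electronic energy at B3LYP-D3(BJ)/def2-SVP in the gas phase, unless something else is named, and a barrier is counted from the complex of the two partners.

I take the shape of the path as my opening question. In the calculation, the path runs in one stage. At the saddle point the reacting atoms form a ring of five atoms. I commit to that and move on.

Now I walk from the reactant end to the top of the profile. There I look at the two gaps that have to close, the one at the carbon end of the three-atom chain and the one at its oxygen end. The computed path shows that 41% into the stretch of the path in which the bonds change, the electronic energy at B3LYP-D3(BJ)/def2-SVP in the gas phase stands at 14.6 kcal/mol above the complex of the two partners; C2-C9 is 2.15 Å long (bond order 0.32), O7-C6 is 2.23 Å long (0.25). This is the saddle point itself, as the transition state lies at 41% of the stretch of the path in which the bonds change. On how far things have come there, judged by how far the bond changes have come, the transition state is early.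

The height is then settled. The climb comes out as a 14.6 kcal/mol barrier in electronic energy above the complex of the two partners at B3LYP-D3(BJ)/def2-SVP in the gas phase. On the same geometry, the second method gives a 16.6 kcal/mol barrier in electronic energy above the complex of the two partners at ωB97M-V/def2-TZVP//B3LYP-D3(BJ)/def2-SVP in the gas phase.

What remains is the product end. I look at the same two contacts again, now as members of the closed ring, and at where the energy stands. Here, 99% into the stretch of the path in which the bonds change, the electronic energy at B3LYP-D3(BJ)/def2-SVP in the gas phase stands at 18.4 kcal/mol below the complex of the two partners; C2-C9 is 1.57 Å long (bond order 0.92), O7-C6 is 1.58 Å long (0.83).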